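Student: In `C#C[C@@H:1]1[NH:2][CH2:9]1>>[CH+]=C=[C-:1][NH:2][CH3:9]`, which bonds change, and how high is the barrier?

Tutor: Read the drawing of `C#C[C@@H:1]1[NH:2][CH2:9]1`. The ring has three atoms: C1, N2 and C9. C1 bears an ethynyl group and H1; C9 is a methylene carbon; N2 bears one hydrogen. In the product `[CH+]=C=[C-:1][NH:2][CH3:9]` the ring is open. C1-C9 breaks, C1-H1 breaks, and C9-H1 forms, so C9 becomes a methyl carbon on N2. C1 is left with two neighbours, N2 and the carbon of the former ethynyl group, and is drawn with a negative formal charge. The three reacting atoms, C1, H1 and C9, form a three-membered ring at the saddle point.

What would one expect from the structures alone? The forecaster reasoned that the product is an amino-substituted carbene. It reasoned that making such a carbon from a closed-shell ring should be costly, and that opening the ring should pay back only part of this. The forecaster argued that the amino and ethynyl groups on C1 would ease the cost of the divalent carbon. The forecaster expected a saddle point close to the product. It reasoned that H1 would bridge the two carbons with both distances intermediate, and that the old bond should be the more stretched. The forecaster concluded that C1-H1 would be further along than C9-H1.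

The data set of Grambow, Pattanaik and Green reports no path followed down from this saddle point; it checked that the motion of the imaginary mode fits the bonds that change. The saddle point and the energies at ωB97X-D3/def2-TZVP are the set's: electronic energies with zero-point energy in the gas phase, each side as the set optimised it. Ours, at B3LYP-D3(BJ)/def2-SVP on the set's geometries, are the bond orders (Wiberg, IAO basis), the IAO charges and any energy named at that level.

Where does H1 sit at the saddle point? The calculation gives lengths of 1.21 Å for C9-H1 and 1.42 Å for C1-H1 and 1.83 Å for C1-C9 at the transition state. For reference, it gives C1-H1 at 1.08 Å in the reactant and C1-C9 at 1.48 Å. On the new bond to hydrogen: the blind forecast of 1.30 Å for C9-H1 at the transition state was 0.09 Å too long, which counts as a hit. On the old one: the forecast of 1.40 Å for C1-H1 was 0.02 Å too short, which counts as a hit.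

How far has each bond come? In bond order, C1-H1 stands at 64% of its change in bond order, and C9-H1 stands at 60% of its change in bond order. For the ring bond, C1-C9 stands at 55% of its change in bond order. On the two bonds to H1: the blind forecast that C1-H1 would be further along than C9-H1 at the transition state does not hold: at the transition state, C1-H1 and C9-H1 are about equally far along. On the position as a whole, the saddle point is central, and the calculation gives a synchronicity of 0.96 at the transition state.

How high is the climb? The calculation gives a barrier of 71.9 kcal/mol above the reactant. On that height: the blind forecast of 68.0 kcal/mol for the barrier was 3.9 kcal/mol too low. The two sides are separated by a 16.6 kcal/mol reaction energy. For the way back the calculation gives a reverse barrier of 55.3 kcal/mol above the product.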